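Note to self on this one. The forecaster could see the drawn structures, which bonds change, and what was being asked; it could see no computed number at all, neither an energy nor a distance.

The step as drawn: `N#Cc1cccc([N:3]=[N+:8]=[N-:1])c1.C[C:6](C=O)=[CH2:7]>>C[C@@:6]1(C=O)[N:1]=[N:8][N:3](c2cccc(C#N)c2)[CH2:7]1`. The step drawn here, read from left to right, is a 1,3-dipolar cycloaddition of an azide to an alkene. Partner A is `N#Cc1cccc([N:3]=[N+:8]=[N-:1])c1`, which bears N1, N3 and N8, and partner B is `[CH2:7]=[C:6](C)C=O`, which bears C6 and C7.

Reading the drawing: in partner A the aryl ring with its cyano group sits on N3, N8 is the central nitrogen and N1 is the terminal one. In partner B, C6 carries the methyl and the formyl group, and C7 is the methylene end of the double bond. Two bonds form, N3-C7 and N1-C6, and the product holds a five-membered ring of N1, N8, N3, C7 and C6. C7-C6 and N3-N8 each drop to a single bond. The transition state in question is s-cis, with the oxygen of the carbonyl group on the same side of its bond to C6 as the double bond C7-C6.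

Now the forecast, from the structures alone. The forecaster reasoned that the azide would be the electron-rich partner and the alkene the acceptor. It expected the conjugated formyl group on C6 to be the main activating feature. It thought the cyano group should cost a little by pulling density away from N3. The forecaster concluded that the barrier would sit below what an unactivated alkene would demand. Since C6 would end up bearing both the methyl and the formyl group, the forecaster reasoned that N1 should have the harder approach. C7 was thought to be the more electrophilic end of the alkene. The forecaster reasoned that N3 should therefore close onto that unsubstituted methylene more tightly. It expected N3-C7 to be clearly the shorter of the two at the transition state and N1-C6 the longer. The forecaster judged that both distances would stay far from their final bond lengths, and that the transition state would be early.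

Over to the calculation. Its saddle point has a single imaginary frequency of 361i cm-1, and the path has a single stage. N3-C7 makes up 44% of the stretching of the two forming bonds in the imaginary mode, and N1-C6 makes up 56% of the stretching of the two forming bonds in the imaginary mode.

Length by length, then. At the methylene end the optimised structure has N3-C7 at 2.07 Å at the transition state. The forecast of 2.15 Å for N3-C7 was 0.08 Å too long, which counts as a hit. Over at C6 the same structure has N1-C6 at 2.25 Å. The forecast of 2.35 Å for N1-C6 was 0.10 Å too long, which counts as a hit. For the finished ring, the path ends with N3-C7 at 1.46 Å at the product end of the path and N1-C6 at 1.50 Å.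

Next, how far the bonding has come; by bond order is meant the Wiberg bond order in the IAO basis, by charge the IAO charge, at B3LYP-D3(BJ)/def2-SVP. The two new bonds stand at a bond order of 0.37 for N3-C7 at the transition state and a bond order of 0.29 for N1-C6. Alongside them stand a bond order of 1.38 for N3-N8, a bond order of 1.47 for C7-C6 and a bond order of 2.13 for N8-N1. N3-C7 has made 38% of its change in bond order, and N1-C6 has made 30% of its change in bond order. The two forming bonds have made 34% of their change in bond order on average. As for the position along the path, the blind forecast that the transition state would be early holds: the saddle point is early.

Last comes the energy side. Energies are given in enthalpy at ωB97M-V/def2-TZVP//B3LYP-D3(BJ)/def2-SVP in the gas phase and a barrier is counted from the separated molecules, unless something else is named. Bringing partner A into its saddle-point geometry costs an electronic distortion energy of partner A of 19.5 kcal/mol at B3LYP-D3(BJ)/def2-SVP in the gas phase. Partner B needs an electronic distortion energy of partner B of 9.5 kcal/mol at B3LYP-D3(BJ)/def2-SVP in the gas phase. Against these stands an electronic interaction energy of -15.3 kcal/mol between the two distorted partners at the transition state at B3LYP-D3(BJ)/def2-SVP in the gas phase. Across the whole step the calculation has a -25.1 kcal/mol reaction energy between the separate, relaxed molecules of the two sides, in enthalpy at ωB97M-V/def2-TZVP//B3LYP-D3(BJ)/def2-SVP in the gas phase. For the climb itself, the geometry level alone comes with a barrier of 13.8 kcal/mol above the separated molecules, in electronic energy at B3LYP-D3(BJ)/def2-SVP in the gas phase. The figure to note down is a barrier of 20.6 kcal/mol above the separated molecules, in enthalpy at ωB97M-V/def2-TZVP//B3LYP-D3(BJ)/def2-SVP in the gas phase. The blind forecast of 19.0 kcal/mol for the barrier in enthalpy above the separated molecules at ωB97M-V/def2-TZVP//B3LYP-D3(BJ)/def2-SVP in the gas phase was 1.6 kcal/mol too low, which counts as a hit.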